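Read from the drawing alone, the reaction `O=c1o[cH:5][cH:9][cH:3][c:6]1F.C1CC1[C:4]#[CH:8]>>O=C1O[C@@H:5]2[CH:9]=[CH:3][C@@:6]1(F)[CH:8]=[C:4]2C1CC1` puts a fluorine on one reacting carbon of the pyrone, C6, and a cyclopropyl group on one reacting carbon of the alkyne, C4. The step drawn here, read from left to right, is a Diels-Alder reaction of a 2-pyrone with an alkyne.

The pyrone `O=c1o[cH:5][cH:9][cH:3][c:6]1F` is a six-membered ring of five carbons and one oxygen, with a carbonyl group in the ring. Going round it from the ring oxygen, one meets C5, C9, C3 and C6, and then the carbonyl carbon, which closes the ring back to that oxygen. The four labelled carbons make up the diene unit, and its two ends differ as drawn. C5 carries a hydrogen and is bonded to the ring oxygen. C6 carries the fluorine and is bonded to the carbonyl carbon. The inner carbons C9 and C3 each carry a hydrogen.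

The alkyne `[CH:8]#[C:4]C1CC1` also has two different ends. C8 is its terminal carbon and carries a hydrogen, while C4 carries the cyclopropyl group, a three-membered carbon ring attached through one of its carbons.

The labels pair these ends: C6 meets C8, and C5 meets C4. C6-C8 forms, joining the fluorine-bearing carbon to the terminal alkyne carbon. C5-C4 forms, joining the oxygen-bearing carbon to the cyclopropyl-bearing carbon. Two bonds form, and none breaks. The remaining changes are changes of bond order within the carbon frame. C3-C9 rises to a double bond, C6-C3 drops to a single bond, and C9-C5 drops to a single bond. C8-C4, a triple bond in the alkyne, is a double bond in the product.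

The product `O=C1O[C@@H:5]2[CH:9]=[CH:3][C@@:6]1(F)[CH:8]=[C:4]2C1CC1` is bridged. C5 and C6 are its bridgeheads, and three bridges of two atoms each connect them: C9 and C3, joined by a double bond; C4 and C8, joined by a second double bond; and the ring oxygen with the carbonyl carbon. C6 bears the fluorine, the carbonyl carbon, C3 and C8. C5 bears a hydrogen, the ring oxygen, C9 and C4. The cyclopropyl group thus stands on C4, next to the bridgehead C5.

The drawn structures fix the two ends of the path and leave the point between them open. How far have C6-C8 and C5-C4 come at the saddle point?

A bond's progress is the share made of its change in Wiberg bond order from end to end of the path; the energies, electronic, in the gas phase, at B3LYP-D3(BJ)/def2-SVP, count from the complex of the two partners. 24.0 kcal/mol is the barrier, -30.7 kcal/mol the reaction energy. The saddle point in numbers: C6-C8 2.17 Å (bond order 0.33) and C5-C4 2.24 Å (bond order 0.32). The 234 steps of its class, computed alike, have a median of 33% for how far the two forming bonds have come at the saddle point, and eight of ten lie between 31% and 35%; here it is 34% on the mean: this step lies at the upper edge of that span, within a point of its end. These steps split at their median reaction energy, -32.0 kcal/mol: the more downhill half has its saddle points at a median of 32%, the other half at 34%: in this class the bonds have come less far at the saddle points of the more downhill steps; this step is of the less downhill half. Beside two other classes computed alike, from the most downhill on, each with its median reaction energy and the median of how far the bonds have come at its saddle points: a 1,3-dipolar cycloaddition of an azimine to an alkyne, 383 steps: -50.3 kcal/mol, 30%; this step's class, 234 steps: -32.0 kcal/mol, 33%; a loss of carbon monoxide from a pyrrole-2,3-dione to an imidoylketene, 193 steps: +37.8 kcal/mol, 74%. Eight of ten or more of the steps of this step's class keep within 2 points of its median; allow for as much on a next step of the class; less far the more downhill that next step is. At the more reliable ωB97M-V/def2-TZVP the median reaction energy for the loss of carbon monoxide from a pyrrole-2,3-dione to an imidoylketene would be about +29 kcal/mol in place of +37.8 kcal/mol.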